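Which groups sit on or next to the reacting atoms? The reaction as drawn is `C=CC[N+:2](=[CH2:8])[O-:9].CS[C:4]#[C:1]C>>C=CC[N:2]1[CH2:8][C:1](C)=[C:4](SC)[O:9]1`. On the left, N2 carries an allyl group, a three-carbon chain that ends in a terminal double bond. N2 is joined to C8 by a double bond and to O9 by a single bond. C8 is a bare methylene end with two hydrogens, and O9 is bonded to N2 alone. In the other molecule a triple bond joins C1 and C4. C1 carries a methyl group, and C4 carries a methylthio group, attached through its sulfur.

The step drawn here, read from left to right, is a 1,3-dipolar cycloaddition of a nitrone to an alkyne.

Where do the formal charges stand? N2 is drawn with a positive charge and O9 with a negative one, while the alkyne carries none. The product is drawn neutral throughout.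

Which bonds form? There are two. C8-C1 forms, joining the methylene end to the alkyne carbon that bears the methyl group. O9-C4 forms, joining the oxygen to the alkyne carbon that bears the sulfur.

What becomes of the bonds already there? C8-N2 drops to a single bond. C1-C4 drops from a triple to a double bond. N2 and O9 are joined by a single bond on both sides of the arrow, and the drawing shows no bond broken.

What does the product look like? It holds a ring of five atoms, which run N2, C8, C1, C4, O9 around the ring, with O9 bonded back to N2. C8 is now a ring methylene between N2 and C1. O9 has two ring neighbours, N2 and C4.

What happens to the substituents? The allyl group stays on N2, and its double bond takes no part in the step as drawn. The methyl group stays on C1 and the methylthio group stays on C4, so these two groups now sit at the two ends of the ring double bond.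

What joins the two sides of the arrow? At the saddle point, the reacting atoms N2, C8, C1, C4 and O9 form a ring of five atoms.

Counted from the complex of the two partners, the energies are electronic, at B3LYP-D3(BJ)/def2-SVP in the gas phase; how far a bond has come is measured by the share made of its change in Wiberg bond order from end to end of the path. 16.3 kcal/mol up to the saddle point, -40.8 kcal/mol from end to end of the path. The saddle point has C8-C1 at 2.12 Å (bond order 0.36) and O9-C4 at 2.28 Å (bond order 0.25).

30%: so far, on the mean, the two forming bonds have come at the saddle point; over 223 steps of the class, computed alike, the median is 31%, and the middle eight tenths run from 28% to 33%: this step lies inside that span. Halved at the median of their reaction energies, -43.3 kcal/mol, these steps show a median of 29% at the saddle points of the more downhill half and of 32% in the other half: in this class the bonds have come less far at the saddle points of the more downhill steps; this step is of the less downhill half. Its class beside two others computed alike, in the order of their median reaction energies; each gives that median and the median of how far the bonds have come at the saddle points: this step's class, 223 steps: -43.3 kcal/mol, 31%; a rearrangement of an isocyanide to a nitrile, 195 steps: -19.3 kcal/mol, 61%; an electrocyclic ring opening of a cyclobutenone to a vinylketene, 632 steps: -1.5 kcal/mol, 59%.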